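In the step `CO[B:9](OC)[CH2:3]/[CH:5]=[CH:1]/c1cccc(F)c1>>CO[B:9](OC)[C@@H:1](c1cccc(F)c1)[CH:5]=[CH2:3]`, boron B9 carries two methoxy groups and stands on the methylene carbon C3 of an allyl chain. C5 links C3 to C1, the double bond is drawn between C5 and C1, and C1 bears the fluorinated phenyl ring. On the right, B9 stands on C1 beside the ring, and C3 is the methylene end of a terminal alkene. So the bond B9-C1 forms, B9-C3 breaks, C5-C1 drops to a single bond and C3-C5 rises to a double bond.

As drawn, from left to right, this step is a 1,3-borotropic shift of an allylboron compound.

The forecaster pictured a cyclic process in which boron bridges C1 and C3. The forecaster reasoned that the oxygen lone pairs of the methoxy groups donate into the empty orbital on boron. It reasoned that this donation makes boron a weaker acceptor. The forecaster assumed that the shift relies on that empty orbital engaging the alkene. It expected the donation to raise the barrier, and it thought the cyclic arrangement with partial bonds to C1 and C3 should add further cost. The forecaster argued that the alkene should decide the reaction energy. It reasoned that the reactant has an internal trans double bond conjugated with the ring and that the product has a terminal unconjugated one. It expected this loss of conjugation and this move to a terminal alkene to make the step uphill.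

Any figure needs a convention, and here unless something else is named, an energy here is an electronic energy at ωB97M-V/def2-TZVP on geometries from B3LYP-D3(BJ)/def2-SVP in the gas phase, and a barrier is counted from the reactant at its lowest located minimum. The calculation finds a barrier of 41.5 kcal/mol in electronic energy above the reactant at its lowest located minimum at ωB97M-V/def2-TZVP//B3LYP-D3(BJ)/def2-SVP in the gas phase. For the climb from the reactant, the blind forecast of 32.0 kcal/mol for the barrier in electronic energy above the reactant at its lowest located minimum at ωB97M-V/def2-TZVP//B3LYP-D3(BJ)/def2-SVP in the gas phase came out 9.5 kcal/mol too low.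

That bare figure is only the start. Zero-point energy is the vibrational energy that a molecule keeps even in its lowest quantum state. Including that term brings a barrier of 40.2 kcal/mol in electronic energy with zero-point energy above the reactant at its lowest located minimum at ωB97M-V/def2-TZVP//B3LYP-D3(BJ)/def2-SVP in the gas phase. Enthalpy brings a barrier of 39.8 kcal/mol in enthalpy above the reactant at its lowest located minimum at ωB97M-V/def2-TZVP//B3LYP-D3(BJ)/def2-SVP in the gas phase. Harmonic free energy brings a barrier of 42.6 kcal/mol in free energy (harmonic, 1 atm) above the reactant at its lowest located minimum at ωB97M-V/def2-TZVP//B3LYP-D3(BJ)/def2-SVP in the gas phase. Treating the low modes after Grimme brings a barrier of 41.5 kcal/mol in free energy (low modes after Grimme, 1 atm) above the reactant at its lowest located minimum at ωB97M-V/def2-TZVP//B3LYP-D3(BJ)/def2-SVP in the gas phase. The other standard state brings a barrier of 42.6 kcal/mol in free energy (harmonic, 1 M) above the reactant at its lowest located minimum at ωB97M-V/def2-TZVP//B3LYP-D3(BJ)/def2-SVP in the gas phase, and with the low modes after Grimme, a barrier of 41.5 kcal/mol in free energy (low modes after Grimme, 1 M) above the reactant at its lowest located minimum at ωB97M-V/def2-TZVP//B3LYP-D3(BJ)/def2-SVP in the gas phase.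

The structures can also stay fixed while the method changes. Keeping the structures of the saddle point and of the minima on both sides as B3LYP-D3(BJ)/def2-SVP gave them, the barrier in electronic energy above the reactant at its lowest located minimum in the gas phase is 42.8 kcal/mol at B3LYP-D3(BJ)/def2-SVP, 46.2 kcal/mol at B3LYP/6-31G(d), 39.1 kcal/mol at M06-2X/6-31G(d), 38.3 kcal/mol at PBE0-D3(BJ)/def2-SVP and 41.5 kcal/mol at ωB97M-V/def2-TZVP. Set against the level of the geometry, going from B3LYP-D3(BJ)/def2-SVP to B3LYP/6-31G(d)//B3LYP-D3(BJ)/def2-SVP, in electronic energy in the gas phase, raises the barrier, counted from the reactant at its lowest located minimum, by 3.4 kcal/mol. Going from B3LYP-D3(BJ)/def2-SVP to M06-2X/6-31G(d)//B3LYP-D3(BJ)/def2-SVP, in electronic energy in the gas phase, lowers the barrier, counted from the reactant at its lowest located minimum, by 3.7 kcal/mol. Going from B3LYP-D3(BJ)/def2-SVP to PBE0-D3(BJ)/def2-SVP//B3LYP-D3(BJ)/def2-SVP, in electronic energy in the gas phase, lowers the barrier, counted from the reactant at its lowest located minimum, by 4.5 kcal/mol.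

A continuum of solvent comes last. Going from the gas phase to a conductor-like polarizable continuum model of acetonitrile at B3LYP-D3(BJ)/def2-SVP, in electronic energy, moves the barrier, counted from the reactant at its lowest located minimum, by 0.7 kcal/mol, which counts as about the same, and going from the gas phase to the SMD (solvation model based on density) continuum model of acetonitrile at B3LYP-D3(BJ)/def2-SVP, in electronic energy, moves the barrier, counted from the reactant at its lowest located minimum, by 0.4 kcal/mol, which counts as about the same. Going from the gas phase to a conductor-like polarizable continuum model of toluene at B3LYP-D3(BJ)/def2-SVP, in electronic energy, moves the barrier, counted from the reactant at its lowest located minimum, by 0.4 kcal/mol, which counts as about the same, and going from the gas phase to the SMD (solvation model based on density) continuum model of toluene at B3LYP-D3(BJ)/def2-SVP, in electronic energy, moves the barrier, counted from the reactant at its lowest located minimum, by 0.2 kcal/mol, which counts as about the same.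

What remains is where the step leads. The path ends with a reaction energy of 3.8 kcal/mol in electronic energy between the minima at the two ends of the path at ωB97M-V/def2-TZVP//B3LYP-D3(BJ)/def2-SVP in the gas phase. The calculation adds a reaction energy of 5.7 kcal/mol in electronic energy between the minima at the two ends of the path at B3LYP-D3(BJ)/def2-SVP in the gas phase. The step carries a reaction energy of 3.8 kcal/mol in electronic energy between the separate, relaxed molecules of the two sides at ωB97M-V/def2-TZVP//B3LYP-D3(BJ)/def2-SVP in the gas phase. The blind forecast of 5.0 kcal/mol for the reaction energy in electronic energy between the separate, relaxed molecules of the two sides at ωB97M-V/def2-TZVP//B3LYP-D3(BJ)/def2-SVP in the gas phase came out 1.2 kcal/mol too high, which counts as a hit.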